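The reactant `C[N:2](C)[CH2:4][C@:7](C)(N)[C:1]#N` is an open chain. C4 is a methylene carbon with a dimethylamino group on it, attached through N2, a tertiary amine nitrogen that also bears two methyl groups. The neighbouring carbon C7 is a stereocentre as drawn and carries a methyl group, an amino group and a cyano group, whose carbon is C1. The step as drawn is `C[N:2](C)[CH2:4][C@:7](C)(N)[C:1]#N>>C[C:7](N)=[CH2:4].C[N:2](C)[C:1]#N`. A carbon-nitrogen bond forms, a carbon-carbon bond breaks, a carbon-nitrogen bond breaks and a carbon-carbon single bond becomes a double bond: this step and the other members of its class, steps that start from one molecule, taken from two public data sets and computed anew, share this pattern of bonds. Membership goes by the changing bonds and by which of them share an atom, not by what else the molecule bears; the largest member has 10 non-hydrogen atoms. Here the cyano carbon C1 changes partner: the C7-C1 bond breaks and the new N2-C1 bond forms. The C4-N2 bond breaks in the same step, and the C7-C4 bond rises to a double bond. At the saddle point the reacting atoms N2, C4, C7 and C1 form a ring of four atoms. One molecule gives two: `[CH2:4]=[C:7](C)N`, in which C7 bears the methyl group and the amino group on its new double bond to the methylene end C4, and `C[N:2](C)[C:1]#N`, in which N2 bears its two methyl groups and the cyano group. On geometries from B3LYP-D3(BJ)/def2-SVP throughout: electronic energies in the gas phase, with barriers from the minimum at the reactant end of the path. -0.6 kcal/mol: by so much this step's barrier moves from B3LYP/def2-SVP, 71.7 kcal/mol, to B3LYP-D3(BJ)/def2-SVP, 71.1 kcal/mol. Its class, 419 steps computed alike, has a median of -0.5 kcal/mol for that change, with eight of ten from -1.5 kcal/mol to +0.1 kcal/mol: this step lies inside that span. -0.5 kcal/mol: so small is the class's median move between B3LYP/def2-SVP and B3LYP-D3(BJ)/def2-SVP; for a next step of this class computed alike the allowance is what matters, 1.0 kcal/mol around the barrier at B3LYP/def2-SVP with the median added; eight of ten or more of the counted steps lay inside. With nothing added this step's barriers at B3LYP/def2-SVP and at B3LYP-D3(BJ)/def2-SVP lie 0.6 kcal/mol apart; the class's median added gives a sum of 71.2 kcal/mol, 0.1 kcal/mol away: within the allowance. The 419 steps counted include this step.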